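`Clc1cccc(/[CH:4]=[S+:9]/[O-:8])c1.FC(F)(F)[C:1]#[CH:7]`

One group separates the two reactions: the substituent on C4. In one member that carbon bears a 3-chlorophenyl ring, in the other an isopropyl group. The two starting molecules are `Clc1cccc(/[CH:4]=[S+:9]/[O-:8])c1` and `CC(C)/[CH:4]=[S+:9]/[O-:8]`. Each meets the same alkyne, `FC(F)(F)[C:1]#[CH:7]`, whose C1 carries the trifluoromethyl group and whose C7 carries a hydrogen.

What do the structures require? The two reactions as drawn are `Clc1cccc(/[CH:4]=[S+:9]/[O-:8])c1.FC(F)(F)[C:1]#[CH:7]>>FC(F)(F)[C:1]1=[CH:7][C@H:4](c2cccc(Cl)c2)[S:9][O:8]1` and `CC(C)/[CH:4]=[S+:9]/[O-:8].FC(F)(F)[C:1]#[CH:7]>>CC(C)[C@H:4]1[S:9][O:8][C:1](C(F)(F)F)=[CH:7]1`. In each, C4-C7 forms and O8-C1 forms, and a ring of five atoms closes: C1, C7, C4, S9 and O8. C4-S9 drops to a single bond. The formal charges on S9 and O8 are gone in the product, and C7 and C1, drawn with a triple bond in the alkyne, are drawn with a double bond in the ring.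

Where does the changed group sit relative to all this? It stands directly on a reacting atom: C4 gains a bond to C7 and also belongs to C4-S9. Three questions are open. Does the group on C4 touch the barrier, and in which direction? Does it touch the progress of the new bond on its own atom, or of the other new bond? Does it reach the end of the step?

The barrier comes now. Throughout, energies are given in electronic energy at ωB97M-V/def2-TZVP//B3LYP-D3(BJ)/def2-SVP in the gas phase, unless something else is named, and a barrier is counted from the separated molecules. From the isopropyl member to the 3-chlorophenyl member the barrier in electronic energy above the separated molecules at ωB97M-V/def2-TZVP//B3LYP-D3(BJ)/def2-SVP in the gas phase goes down by 2.1 kcal/mol, from 19.2 kcal/mol to 17.1 kcal/mol.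

Where does each transition state stand on its path? For the bonds, the bond orders are of Wiberg's kind, in the IAO basis, at B3LYP-D3(BJ)/def2-SVP. In the calculation, the transition state is early in both members.

How far have the bonds come? The bond to ask about is C4-C7, the new bond on the atom that carries the changed group. Then comes O8-C1, at the other end of the closing ring, and then the evenness of the two. The two members are about the same in the mean share of their change in bond order that the two forming bonds have made, the share of its change in bond order that C4-C7 has made, the share of its change in bond order that O8-C1 has made and the synchronicity, all at the transition state.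

Where does the step end? Both products hold the closed ring, with S9 bonded to C4 and to O8, and the changed group still on C4. Between the two sides of the step, the reaction energy in electronic energy between the separate, relaxed molecules of the two sides at ωB97M-V/def2-TZVP//B3LYP-D3(BJ)/def2-SVP in the gas phase for the isopropyl member, -57.6 kcal/mol, is lower than that for the 3-chlorophenyl member, -56.4 kcal/mol.

How far does the barrier hang on the level of theory? The geometries supply a second pair of barriers to set beside the first. The barrier in electronic energy above the separated molecules at B3LYP-D3(BJ)/def2-SVP in the gas phase for the isopropyl member, 9.2 kcal/mol, and that for the 3-chlorophenyl member, 8.3 kcal/mol, are about the same.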